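Begin with the ring of atoms in which the bonds change, and read it off the reaction as drawn: `[N-:7]=[N+:6]=[O:1].CC(C)(C)OC(=O)[CH:9]=[CH2:5]>>CC(C)(C)OC(=O)[C@H:9]1[O:1][N:6]=[N:7][CH2:5]1`. Which atoms are they? From the left-hand molecule you take O1, N6 and N7, a chain with O1 at one end and N7 at the other. From the other molecule you take C9, which bears the ester group, and C5, the methylene end of the double bond. At the saddle point these reacting atoms form a ring of five atoms.

What has to happen? Two new bonds form, O1-C9 and N7-C5. O1-N6 drops to a single bond, and C9-C5 drops to a single bond. The ester group stays on C9 in the product. As drawn, from left to right, this step is a 1,3-dipolar cycloaddition of nitrous oxide to an alkene.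

Where do the structures come from? The saddle point and the minima on both sides were optimised at B3LYP-D3(BJ)/def2-SVP, and the other levels you meet in this case are single points on those geometries. The saddle point is s-cis: the oxygen of the carbonyl group on C9 stands on the same side of its bond to C9 as the double bond C9-C5.

Now you have three questions. How high is the barrier at each level? What is the reaction energy at each level? And how far does each barrier differ from the one at the level of the geometry?

Unless the sentence names something else, read every energy as electronic energy at B3LYP-D3(BJ)/def2-SVP in the gas phase and every barrier as measured from the separated molecules. Start at the level of the geometry, where the step faces a barrier of 22.7 kcal/mol at B3LYP-D3(BJ)/def2-SVP in the gas phase, in electronic energy, above the separated molecules. Keep those structures and take a single point at the next level: the calculation gives a barrier of 24.8 kcal/mol at PBE0-D3(BJ)/def2-TZVP//B3LYP-D3(BJ)/def2-SVP in the gas phase, in electronic energy, above the separated molecules. And the third level? Another single point on the same structures yields a barrier of 30.4 kcal/mol at ωB97X-D/def2-TZVP//B3LYP-D3(BJ)/def2-SVP in the gas phase, in electronic energy, above the separated molecules.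

Now turn to the two ends of the path. The step carries a reaction energy of -4.5 kcal/mol at B3LYP-D3(BJ)/def2-SVP in the gas phase, in electronic energy, between the separate, relaxed molecules of the two sides. The next level assigns it a reaction energy of -8.1 kcal/mol at PBE0-D3(BJ)/def2-TZVP//B3LYP-D3(BJ)/def2-SVP in the gas phase, in electronic energy, between the separate, relaxed molecules of the two sides. The third level assigns it a reaction energy of -5.0 kcal/mol at ωB97X-D/def2-TZVP//B3LYP-D3(BJ)/def2-SVP in the gas phase, in electronic energy, between the separate, relaxed molecules of the two sides.

What remains is your third question, the shift in the barrier. For the first of the two single-point levels, in electronic energy in the gas phase, the change from B3LYP-D3(BJ)/def2-SVP to PBE0-D3(BJ)/def2-TZVP//B3LYP-D3(BJ)/def2-SVP raises the barrier, counted from the separated molecules, by 2.1 kcal/mol. For the second, in electronic energy in the gas phase, the change from B3LYP-D3(BJ)/def2-SVP to ωB97X-D/def2-TZVP//B3LYP-D3(BJ)/def2-SVP raises the barrier, counted from the separated molecules, by 7.7 kcal/mol.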